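How far apart are the two reaction energies quoted for this step, and how would I estimate that gap for another one?

Let us begin with the groups around the reacting atoms, reading the step as drawn: `C[Si](C)(C)C[CH2:9][CH2:2][S@:6](C)=[O:4]>>C[S:6][OH:4].C[Si](C)(C)C[CH:9]=[CH2:2]`. The step drawn here, read from left to right, is a sulfoxide syn elimination.

The single reactant is `C[S@:6](=[O:4])[CH2:2][CH2:9]C[Si](C)(C)C`. Its sulfur, S6, carries a methyl group, the oxygen O4 and the methylene carbon C2, and it is a stereocentre as drawn. C2 is joined to C9, a second methylene carbon, and C9 holds H9. Beyond C9 lies a further methylene carbon, which bears the trimethylsilyl group.

The product side has two molecules. One is `C[S:6][OH:4]`, a sulfenic acid in which S6 is bonded to O4 and O4 to the former H9. The other is `[CH2:2]=[CH:9]C[Si](C)(C)C`, an alkene with the trimethylsilylmethyl group on C9 and with C2 as its terminal carbon.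

The new bond on the product side is H9-O4. Two bonds are gone: H9-C9 and C2-S6. C9-C2 rises to a double bond. The sulfur-oxygen link is drawn double in the reactant and single in the sulfenic acid. The product side has no stereocentre at S6, and no atom on either side carries a formal charge as drawn.

Energies, geometries and harmonic frequencies alike come from B3LYP-D3(BJ)/def2-SVP, gas phase; each reaction energy is the difference between the separate, relaxed molecules of the two sides: what the product side has, less what the reactant side has; in this class one molecule becomes two; each species counts as an ideal gas at 1 atm, 298.15 K. A correction of -16.6 kcal/mol leads from this step's reaction energy of 10.9 kcal/mol in electronic energy to -5.7 kcal/mol in free energy. One molecule ends as two, so vibration has turned into free motion: the entropy term alone comes to -14.1 kcal/mol; the remaining -2.5 kcal/mol of the correction comes from zero-point energy and thermal enthalpy. Class aside, over 8,144 computed steps in which one molecule becomes two, none larger than 24 non-hydrogen atoms, the corrections have their median at -15.1 kcal/mol; -17.1 kcal/mol to -13.3 kcal/mol holds four in five; for a step whose class is not counted, that gives: electronic reaction energy less 15.1 kcal/mol, margin 2.0 kcal/mol. That margin comes from the steps counted, most of which lose a small molecule, and does not hold for every class: many steps that split a molecule take off about 18 kcal/mol. Narrowed to this class (93 counted steps) the median correction is -15.5 kcal/mol and four in five fall between -17.1 kcal/mol and -14.4 kcal/mol; the step told here stands inside that range. With the class known, take 15.5 kcal/mol off a further step's electronic reaction energy to get the one in free energy, with a margin of 1.6 kcal/mol, that range's farthest reach from its median; it is the correction's spread that the margin measures: how accurate the reaction energy is at this level is another matter. For this step the coarser estimate is -4.2 kcal/mol, the computed value -5.7 kcal/mol: 1.5 kcal/mol away, inside the coarser rule's margin of 2.0 kcal/mol. With the class's median instead, 10.9 kcal/mol less 15.5 kcal/mol makes -4.6 kcal/mol, 1.1 kcal/mol away from the computed -5.7 kcal/mol, inside the class's margin of 1.6 kcal/mol; on this step the class's rule is the closer of the two.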